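In the alkene `C[C:1](C)=[CH:9]C1CCC1`, the double bond joins C1 and C9. C1 carries two methyl groups and no hydrogen, and C9 carries one hydrogen and a cyclobutyl group. The ring of that group has four carbon atoms. The other partner, `[N-:5]=[N+:8]=[O:3]`, is an open chain of three atoms: N5 at one end with a formal negative charge, N8 in the middle with a formal positive charge, and O3 at the other end, with a double bond drawn on each side of N8. The step as drawn is `[N-:5]=[N+:8]=[O:3].C[C:1](C)=[CH:9]C1CCC1>>C[C:1]1(C)[N:5]=[N:8][O:3][C@@H:9]1C1CCC1`.

As drawn, from left to right, this step is a 1,3-dipolar cycloaddition of nitrous oxide to an alkene.

Two bonds form, O3-C9 and N5-C1, and these new bonds link the ends of the chain to the two alkene carbons. O3 goes to the carbon with the hydrogen and the cyclobutyl group, and N5 goes to the carbon with the two methyl groups. C9-C1 drops to a single bond, and so does O3-N8. The drawn product holds a ring of five atoms, C1, N5, N8, O3 and C9, with a double bond drawn between N5 and N8. In that product C1 bears the two methyl groups, N5 and C9, while C9 is a stereocentre bearing O3, C1, the hydrogen and the cyclobutyl group.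

The path runs in one stage. Energies are given in electronic energy at B3LYP-D3(BJ)/def2-SVP in the gas phase, unless something else is named, and a barrier is counted from the complex of the two partners. For the changing bonds, by bond order is meant the Wiberg bond order in the IAO basis.

How far apart do O3 and C9 stand, and N5 and C1, at a point on the climb? 27% into the stretch of the path in which the bonds change, the electronic energy at B3LYP-D3(BJ)/def2-SVP in the gas phase stands at 25.1 kcal/mol above the complex of the two partners; O3-C9 is 2.26 Å long (bond order 0.17), N5-C1 is 2.19 Å long (0.23).

Where does the transition state lie? The transition state comes at 43% of the stretch of the path in which the bonds change.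

How far have the forming bonds changed there? The two forming bonds have made 39% of their change in bond order at the transition state, on average: by that measure (under 40% early, over 60% late) it is early; where it lies on the way, in per cent of the stretch, is another measure.

How high is the barrier? The calculation finds a barrier in electronic energy above the complex of the two partners at B3LYP-D3(BJ)/def2-SVP in the gas phase that comes to 27.3 kcal/mol. Right beside it stands a barrier in electronic energy above the complex of the two partners at ωB97M-V/def2-TZVP//B3LYP-D3(BJ)/def2-SVP in the gas phase that comes to 31.4 kcal/mol.

How long are O3-C9 and N5-C1 past the transition state? 50% into the stretch of the path in which the bonds change, the electronic energy at B3LYP-D3(BJ)/def2-SVP in the gas phase stands at 26.8 kcal/mol above the complex of the two partners; O3-C9 is 2.06 Å long (bond order 0.39), N5-C1 is 1.96 Å long (0.50). At 50% of that stretch the path is not yet at its end: the energy there lies 31.3 kcal/mol above the minimum at the product end of the path. The calculation gives a reaction energy in electronic energy between the minima at the two ends of the path at B3LYP-D3(BJ)/def2-SVP in the gas phase that comes to -4.5 kcal/mol. With the geometries unchanged, a better level, ωB97M-V/def2-TZVP, gives this step a reaction energy of -11.6 kcal/mol.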